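I start with what is drawn. The reactant is `Fc1ccccc1[C@@H:9]1[CH:5]=[CH:3][CH:1]=[CH:6]1`. C9 is a saturated carbon in a five-membered ring. It bears H9 and the fluorophenyl group. Its ring neighbours are C5 and C6, each the end of a double bond. The product is `Fc1ccccc1[C:9]1=[CH:5][CH:3]=[CH:1][CH2:6]1`. There the former H9 sits on C6, and C9 carries only the aryl group and its ring bonds.

I list the changes. H9-C9 breaks. H9-C6 forms. C9-C5 rises to a double bond. C5-C3 drops to a single bond. C3-C1 rises to a double bond. C1-C6 drops to a single bond. The diene moves round the ring by one position.

How high is the climb? The forecaster reasoned that the ring keeps the two ends of the migration close. It expected a climb typical of this class of hydrogen shift. The forecaster thought that C9 would already pick up some conjugation with the aryl group at the saddle point, so the climb should be somewhat under that of the ring without a substituent. For the reaction energy, the forecaster argued that the aryl group would conjugate with the diene only in the product. It expected a release of energy from that, and it thought that the aryl group's contact with neighbouring ring hydrogens would take some of it back.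

Now I need a convention: the level is ωB97M-V/def2-TZVP//B3LYP-D3(BJ)/def2-SVP in the gas phase and the energies are given in electronic energy, unless something else is named; a barrier is counted from the reactant at its lowest located minimum. The saddle point stands at a barrier in electronic energy above the reactant at its lowest located minimum at ωB97M-V/def2-TZVP//B3LYP-D3(BJ)/def2-SVP in the gas phase that comes to 23.6 kcal/mol. On this climb, the blind forecast of 24.5 kcal/mol for the barrier in electronic energy above the reactant at its lowest located minimum at ωB97M-V/def2-TZVP//B3LYP-D3(BJ)/def2-SVP in the gas phase lies 0.9 kcal/mol over the calculated value and counts as a hit. For the two sides I get a -4.7 kcal/mol reaction energy in electronic energy between the separate, relaxed molecules of the two sides at ωB97M-V/def2-TZVP//B3LYP-D3(BJ)/def2-SVP in the gas phase. The blind forecast of -3.0 kcal/mol for the reaction energy in electronic energy between the separate, relaxed molecules of the two sides at ωB97M-V/def2-TZVP//B3LYP-D3(BJ)/def2-SVP in the gas phase lies 1.7 kcal/mol over the calculated value and counts as a hit.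

Next I change the kind of energy, one step at a time. With zero-point energy, going from electronic energy to electronic energy with zero-point energy at B3LYP-D3(BJ)/def2-SVP in the gas phase lowers the barrier, counted from the reactant at its lowest located minimum, by 2.3 kcal/mol. The enthalpy of activation is the enthalpy of the saddle point minus that of the reactant, thermal terms included. Here going from electronic energy to enthalpy at B3LYP-D3(BJ)/def2-SVP in the gas phase lowers the barrier, counted from the reactant at its lowest located minimum, by 2.5 kcal/mol. Then comes free energy: going from electronic energy to free energy (harmonic, 1 atm) at B3LYP-D3(BJ)/def2-SVP in the gas phase lowers the barrier, counted from the reactant at its lowest located minimum, by 1.4 kcal/mol. With the low modes treated after Grimme I find a barrier in free energy (low modes after Grimme, 1 atm) above the reactant at its lowest located minimum at ωB97M-V/def2-TZVP//B3LYP-D3(BJ)/def2-SVP in the gas phase that comes to 21.8 kcal/mol. Then the standard state, where the calculation yields a barrier in free energy (harmonic, 1 M) above the reactant at its lowest located minimum at ωB97M-V/def2-TZVP//B3LYP-D3(BJ)/def2-SVP in the gas phase that comes to 22.2 kcal/mol.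

One question is left. From where do I count? The path's own end point is a second starting point, and from it I have a barrier in electronic energy above the minimum at the reactant end of the path at ωB97M-V/def2-TZVP//B3LYP-D3(BJ)/def2-SVP in the gas phase that comes to 23.6 kcal/mol.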